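The question is how far along its path the saddle point of this step lies, how that goes with the reaction energy, and whether the step goes with its class.

The groups at the reacting atoms can be read from the reaction as drawn, `c1coc([C:3](/[CH:8]=[CH:9]\[CH:5]=[CH2:6])=[O:7])n1>>c1coc([C:3]2=[CH:8][CH:9]=[CH:5][CH2:6][O:7]2)n1`. C3 is a carbonyl carbon and bears the oxazole ring, joined through the ring carbon that stands between the ring oxygen and the ring nitrogen. Apart from the carbonyl oxygen and the hydrogens, that ring is the sole substituent on the chain. O7 is the carbonyl oxygen, with C3 as its one neighbour. C8, C9 and C5 each carry one hydrogen, and C6 is a methylene end with two hydrogens. The chain runs from O7 through C3, C8, C9 and C5 to C6, six atoms in a row, with double bonds between O7 and C3, between C8 and C9, and between C5 and C6. The double bond between C8 and C9 is drawn cis, with C3 and C5 on the same side of it.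

As drawn, from left to right, this step is a 6 pi electrocyclic ring closure.

The two ends of the row are O7 and C6. C6-O7 forms, and this one new bond closes the ring. No bond breaks. C3-O7 drops to a single bond, and O7 stays on C3, now as the ring oxygen. C8-C3 rises to a double bond. C9-C8 drops to a single bond. C5-C9 rises to a double bond. C6-C5 drops to a single bond. The product is a ring of six atoms: O7, C3, C8, C9, C5 and C6. It holds two double bonds, one between C3 and C8 and one between C9 and C5, and it has no carbonyl group. C6 is now a methylene group standing between C5 and O7. C3 still bears the oxazole ring, which keeps its atoms and bonds as drawn.

A bond's progress is the share made of its change in Wiberg bond order from end to end of the path; the energies, electronic, in the gas phase, at B3LYP-D3(BJ)/def2-SVP, count from the minimum at the reactant end of the path. 17.3 kcal/mol is the barrier, -4.4 kcal/mol the reaction energy. At the saddle point C6-O7 measures 1.97 Å (bond order 0.39). There the forming bond has come 38% of its way; in its class, 174 steps computed alike, the median is 40% and eight of ten lie between 37% and 41%: this step lies at the lower edge of that span, within a point of its end. Halved at the median of their reaction energies, -22.7 kcal/mol, these steps show a median of 41% at the saddle points of the more downhill half and of 39% in the other half: 2 points apart, the more downhill half the further along, but step by step the tie is weak (a correlation of -0.45 between reaction energy and progress; short of -0.50): in this class the two halves do not part clearly; this step is of the less downhill half. Three classes computed alike, in the order of their median reaction energies, each with that median and with the median of how far the bonds have come at its saddle points: a retro-Diels-Alder loss of dinitrogen from the bicyclic adduct of an azine and an alkene, 196 steps: -35.2 kcal/mol, 39%; this step's class, 174 steps: -22.7 kcal/mol, 40%; a 1,5-electrocyclisation of a vinyldiazo compound to a 3H-pyrazole, 58 steps: -2.4 kcal/mol, 41%. Within 3 points of the median of this step's class: there lie eight of ten or more of its steps, and so much a next step of the class has to allow for. At the more reliable ωB97M-V/def2-TZVP the median reaction energy for the 1,5-electrocyclisation of a vinyldiazo compound to a 3H-pyrazole would be about -9 kcal/mol in place of -2.4 kcal/mol.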